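`F[C:9]F.COC[C:6](C)=[CH2:3]`

The one change between our two reactions sits on C6: it carries a methyl group in both, and its other group is methoxymethyl in one reaction and methyl in the other. Nothing else differs. Let us draw the methoxymethyl reaction on the board: `F[C:9]F.COC[C:6](C)=[CH2:3]>>COC[C@@:6]1(C)[C:9](F)(F)[CH2:3]1`. The reacting pair is `F[C]F` and `C=C(C)COC`. For the methyl member we swap that second molecule for `C=C(C)C`, and the product becomes `CC1(C)CC1(F)F`.

What can we read off these drawings? C9 holds two fluorines and starts out bonded to neither end of the double bond. C3 is the methylene end of that double bond, and C6 is the end with the two groups. C9-C3 forms, C9-C6 forms, and C3-C6 drops to a single bond. The product holds a three-membered ring, with both fluorines on one ring carbon.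

Where does the change stand relative to the reacting atoms? Directly on C6, an atom that gains a bond. In the methoxymethyl group, one carbon lies between C6 and the oxygen. C3 carries only its hydrogens in both members.

That leaves us some open questions. How high is the barrier in each member? Which of the two new bonds is the shorter one at the transition state, and does that differ between the members? What charge sits on C6? Where does each reaction end?

Before any energy goes on the board, one convention: what follows is electronic energy at ωB97M-V/def2-TZVP on geometries from B3LYP-D3(BJ)/def2-SVP in the gas phase, with each barrier counted from the separated molecules, wherever nothing else is named. Now the effect of the group on C6: from the methoxymethyl member to the methyl member the barrier in electronic energy above the separated molecules at ωB97M-V/def2-TZVP//B3LYP-D3(BJ)/def2-SVP in the gas phase goes down by 1.4 kcal/mol, from 7.6 kcal/mol to 6.2 kcal/mol.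

Next we look at each transition state in turn, and we need one definition for that: the charges are IAO charges and the bond orders are of Wiberg's kind, in the IAO basis, at B3LYP-D3(BJ)/def2-SVP. The transition state is early in both members.

The group stands on C6. The bond to ask about next is C9-C6, with C9-C3 beside it. We take the optimised structures one at a time. C9-C6 at the transition state of the methoxymethyl member, 2.58 Å, is longer than C9-C3, 1.98 Å. Turning to the other structure, C9-C6 at the transition state of the methyl member, 2.58 Å, is longer than C9-C3, 1.98 Å.

Now we set the two saddle points next to each other on the board: the two members are about the same in the C9-C3 distance, the C9-C6 distance, the charge on C9 and the charge on C3, all at the transition state. What about C6, the atom with the changed group? The charge on C6 at the transition state of the methoxymethyl member, 0.05 e, is more negative than that at the transition state of the methyl member, 0.08 e.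

Back to our question about the end of each reaction: the reaction energy in electronic energy between the separate, relaxed molecules of the two sides at ωB97M-V/def2-TZVP//B3LYP-D3(BJ)/def2-SVP in the gas phase for the methoxymethyl member, -50.5 kcal/mol, and that for the methyl member, -50.1 kcal/mol, are about the same. A final look at the two barriers, to set beside the pair we started from: the barrier in electronic energy above the separated molecules at B3LYP-D3(BJ)/def2-SVP in the gas phase for the methoxymethyl member, -0.9 kcal/mol, and that for the methyl member, -1.6 kcal/mol, are about the same.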